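`CC(C)/[N:9]=[C:3](\C)[N-:4][N+:5]#[C:8]C1CCC1`

C8-N9 is the bond to make in `CC(C)/[N:9]=[C:3](\C)[N-:4][N+:5]#[C:8]C1CCC1>>CC(C)[n:9]1[c:3](C)[n:4][n:5][c:8]1C1CCC1`, and the drawing has no bond to break. The chain runs N9, C3, N4, N5, C8, and the new bond joins its two ends. In the reactant, N4 carries the negative charge and N5 the positive one, with N5 joined to C8 by a triple bond and N9 joined to C3 by a double bond. The isopropyl group stays on N9, the methyl group on C3 and the cyclobutyl group on C8. The product is a five-membered ring. Written with localized double bonds, that ring shows N4-C3 rising to a double bond and C3-N9 dropping to a single bond, while C8-N5 goes from triple to double.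

As drawn, from left to right, this step is a ring closure of an N-imidoyl nitrile imine to a 4H-1,2,4-triazole.

How high is the climb to the saddle point? How much does the figure move with the kind of energy quoted, and with the point the count starts from? For planning I want one number, and one saddle point offers several.

Unless something else is named, barriers are counted from the reactant at its lowest located minimum and given in electronic energy, in the gas phase, at ωB97M-V/def2-TZVP//B3LYP-D3(BJ)/def2-SVP. On that footing, closing C8-N9 has a barrier that comes to 1.6 kcal/mol above the reactant at its lowest located minimum, in electronic energy at ωB97M-V/def2-TZVP//B3LYP-D3(BJ)/def2-SVP in the gas phase.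

Now I go through the other kinds of energy, one at a time. The first correction to the bare figure brings a barrier that comes to 1.3 kcal/mol above the reactant at its lowest located minimum, in electronic energy with zero-point energy at ωB97M-V/def2-TZVP//B3LYP-D3(BJ)/def2-SVP in the gas phase. At B3LYP-D3(BJ)/def2-SVP in the gas phase, electronic energy with zero-point energy in place of electronic energy moves the barrier, counted from the reactant at its lowest located minimum, by 0.3 kcal/mol: the two values count as about the same. The next entry is a barrier that comes to 0.7 kcal/mol above the reactant at its lowest located minimum, in enthalpy at ωB97M-V/def2-TZVP//B3LYP-D3(BJ)/def2-SVP in the gas phase. At B3LYP-D3(BJ)/def2-SVP in the gas phase, enthalpy in place of electronic energy moves the barrier, counted from the reactant at its lowest located minimum, by 0.9 kcal/mol: the two values count as about the same.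

The free energy of activation is the free energy of the saddle point minus that of the starting minimum, and it is the quantity that goes into a rate. The calculation has a barrier that comes to 3.0 kcal/mol above the reactant at its lowest located minimum, in free energy (harmonic, 1 atm) at ωB97M-V/def2-TZVP//B3LYP-D3(BJ)/def2-SVP in the gas phase. At B3LYP-D3(BJ)/def2-SVP in the gas phase, free energy (harmonic, 1 atm) in place of electronic energy raises the barrier, counted from the reactant at its lowest located minimum, by 1.4 kcal/mol. A different handling of the soft vibrations brings a barrier that comes to 2.2 kcal/mol above the reactant at its lowest located minimum, in free energy (low modes after Grimme, 1 atm) at ωB97M-V/def2-TZVP//B3LYP-D3(BJ)/def2-SVP in the gas phase. At B3LYP-D3(BJ)/def2-SVP in the gas phase, free energy (low modes after Grimme, 1 atm) in place of electronic energy moves the barrier, counted from the reactant at its lowest located minimum, by 0.6 kcal/mol: the two values count as about the same.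

The standard state is the last thing to change among the kinds of energy. With the harmonic treatment, the closure has a barrier that comes to 3.0 kcal/mol above the reactant at its lowest located minimum, in free energy (harmonic, 1 M) at ωB97M-V/def2-TZVP//B3LYP-D3(BJ)/def2-SVP in the gas phase. With the Grimme treatment, the closure has a barrier that comes to 2.2 kcal/mol above the reactant at its lowest located minimum, in free energy (low modes after Grimme, 1 M) at ωB97M-V/def2-TZVP//B3LYP-D3(BJ)/def2-SVP in the gas phase.

That leaves the starting point of the count. This step has one molecule going in, and up to here every count began at its lowest located minimum. The path also has a minimum of its own at its reactant end. From that point, the step shows a barrier that comes to 1.6 kcal/mol above the minimum at the reactant end of the path, in electronic energy at ωB97M-V/def2-TZVP//B3LYP-D3(BJ)/def2-SVP in the gas phase.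

Where does the ring closure lead?

The step has a reaction energy that comes to -56.6 kcal/mol between the minima at the two ends of the path, in electronic energy at ωB97M-V/def2-TZVP//B3LYP-D3(BJ)/def2-SVP in the gas phase.

The path also has a reaction energy that comes to -50.1 kcal/mol between the minima at the two ends of the path, in electronic energy at B3LYP-D3(BJ)/def2-SVP in the gas phase.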